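The bonds that have to be made and broken in `C1COC([C:9]#[C:7][CH2:4][S:6][CH:8]=[CH2:2])O1>>C1COC([C:9]([CH2:2][CH:8]=[S:6])=[C:7]=[CH2:4])O1` can be named at once: C2-C9 forms and S6-C4 breaks. C2 is the methylene end of the vinyl group on sulfur. C9 is the alkyne carbon that carries the five-membered ring with its two oxygens. S6-C4 joins the sulfur to the methylene group next to the triple bond. The atoms C2, C8, S6, C4, C7 and C9 make up a chain in the reactant, and the new bond links its two ends. Along that chain, C2-C8 drops to a single bond, while C8-S6 and C4-C7 each rise to a double bond. C7-C9 is a triple bond on the left and a double bond of the allene on the right. At the saddle point the reacting atoms form a ring of six atoms. As drawn, from left to right, this step is a propargyl Claisen-type [3,3]-sigmatropic rearrangement to an allene.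

The saddle point and the minima on both sides were optimised at B3LYP-D3(BJ)/def2-SVP in gas phase, and every other level here is a single point on those structures. How high is the barrier at the geometry's own level? What do the other levels give for the same structures, and how far does each value stand from the first? Unless something else is named, an energy here is an electronic energy at B3LYP-D3(BJ)/def2-SVP in the gas phase and a barrier is counted from the reactant at its lowest located minimum.

The step starts from a barrier of 20.0 kcal/mol at B3LYP-D3(BJ)/def2-SVP in the gas phase, in electronic energy, above the reactant at its lowest located minimum. The first single point yields a barrier of 22.6 kcal/mol at B3LYP/def2-SVP//B3LYP-D3(BJ)/def2-SVP in the gas phase, in electronic energy, above the reactant at its lowest located minimum. The second returns a barrier of 20.9 kcal/mol at B3LYP-D3(BJ)/def2-TZVP//B3LYP-D3(BJ)/def2-SVP in the gas phase, in electronic energy, above the reactant at its lowest located minimum. The third comes to a barrier of 25.2 kcal/mol at ωB97X-D/6-311+G(d,p)//B3LYP-D3(BJ)/def2-SVP in the gas phase, in electronic energy, above the reactant at its lowest located minimum. The fourth stands at a barrier of 26.4 kcal/mol at ωB97X-D/def2-TZVP//B3LYP-D3(BJ)/def2-SVP in the gas phase, in electronic energy, above the reactant at its lowest located minimum.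

What separates the allene from the starting material? The optimised minima give a -14.4 kcal/mol reaction energy at B3LYP-D3(BJ)/def2-SVP in the gas phase, in electronic energy, between the reactant and the product, each at its lowest located minimum. The first single point yields a -12.7 kcal/mol reaction energy at B3LYP/def2-SVP//B3LYP-D3(BJ)/def2-SVP in the gas phase, in electronic energy, between the reactant and the product, each at its lowest located minimum. The second returns a -10.5 kcal/mol reaction energy at B3LYP-D3(BJ)/def2-TZVP//B3LYP-D3(BJ)/def2-SVP in the gas phase, in electronic energy, between the reactant and the product, each at its lowest located minimum. The third comes to a -12.3 kcal/mol reaction energy at ωB97X-D/6-311+G(d,p)//B3LYP-D3(BJ)/def2-SVP in the gas phase, in electronic energy, between the reactant and the product, each at its lowest located minimum. The fourth stands at a -10.2 kcal/mol reaction energy at ωB97X-D/def2-TZVP//B3LYP-D3(BJ)/def2-SVP in the gas phase, in electronic energy, between the reactant and the product, each at its lowest located minimum.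

That leaves the distance of each barrier from the geometry's own value, and the dispersion term comes up for the first of the single points. At B3LYP-D3(BJ)/def2-SVP, in electronic energy, the D3(BJ) dispersion term lowers the barrier, counted from the reactant at its lowest located minimum, by 2.6 kcal/mol. With the dispersion term kept and the basis set exchanged, set against B3LYP-D3(BJ)/def2-SVP, B3LYP-D3(BJ)/def2-TZVP//B3LYP-D3(BJ)/def2-SVP moves the barrier, counted from the reactant at its lowest located minimum, by 0.9 kcal/mol: the two values count as about the same; both barriers are in electronic energy in the gas phase. For the third single point, set against B3LYP-D3(BJ)/def2-SVP, ωB97X-D/6-311+G(d,p)//B3LYP-D3(BJ)/def2-SVP raises the barrier, counted from the reactant at its lowest located minimum, by 5.2 kcal/mol; both barriers are in electronic energy in the gas phase. The fourth closes the series: set against B3LYP-D3(BJ)/def2-SVP, ωB97X-D/def2-TZVP//B3LYP-D3(BJ)/def2-SVP raises the barrier, counted from the reactant at its lowest located minimum, by 6.4 kcal/mol; both barriers are in electronic energy in the gas phase.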